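Here is the step as drawn: `C/[N:6]=[CH:1]/[O:7][c:8]1ccc(-c2ccco2)cn1>>C[N:6]([CH:1]=[O:7])[c:8]1ccc(-c2ccco2)cn1`. The forecaster's first thought on seeing it was that C8 would be weakly bonded to both heteroatoms at once, with N6, C1, O7 and C8 all caught up in one tight cyclic arrangement. As drawn, from left to right, this step is a Chapman rearrangement.

Start with what the drawing plainly shows. The ring that moves is a pyridine, joined through C8, the carbon next to the ring nitrogen, and it carries a furan ring. N6 bears a methyl group, and C1 bears one hydrogen. C8-O7 breaks and C8-N6 forms. O7-C1 rises to a double bond, and C1-N6 drops to a single bond.

The forecaster reasoned that the nitrogen lone pair would add to C8 while the carbon-oxygen bond stretched. It thought the ring would carry a passing negative charge. The forecaster argued that the ring nitrogen would take up that charge and that this would ease the barrier compared with a plain phenyl group. The furan and the methyl group should do little either way. The forecaster judged that the tight arrangement and the loss of flatness at C8 would still push the barrier back up. Weighing those pulls against each other, one would arrive at a firm figure for the barrier.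

The two partial bonds to C8 should be fairly even since the ring would be moving between two similar first-row heteroatoms held on C1. The forecaster reasoned that the bond to nitrogen would be somewhat the longer of the two since it pictured nitrogen as slightly larger and its addition as trailing a little. The forecaster concluded that the transition state would be central between reactant and product.

Now the height of the climb. Unless the sentence names something else, read every energy as electronic energy at ωB97M-V/def2-TZVP on geometries from B3LYP-D3(BJ)/def2-SVP in the gas phase and every barrier as measured from the minimum at the reactant end of the path. For this move of the ring the calculation arrives at a 39.9 kcal/mol barrier in electronic energy above the minimum at the reactant end of the path at ωB97M-V/def2-TZVP//B3LYP-D3(BJ)/def2-SVP in the gas phase. The blind forecast of 32.0 kcal/mol for the barrier in electronic energy above the minimum at the reactant end of the path at ωB97M-V/def2-TZVP//B3LYP-D3(BJ)/def2-SVP in the gas phase proved 7.9 kcal/mol too low. Over the whole step the computed profile ends with a reaction energy that comes to -21.2 kcal/mol in electronic energy between the minima at the two ends of the path at ωB97M-V/def2-TZVP//B3LYP-D3(BJ)/def2-SVP in the gas phase. Between those two ends, the path has a single stage.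

Next, the bond being made. The optimised structures have C8-N6 measuring 1.41 Å at the product end of the path and C8-N6 measuring 1.84 Å at the transition state. The forecast of 1.98 Å for C8-N6 proved 0.14 Å too long, which counts as a hit. The old bond on the oxygen side offers C8-O7 measuring 1.38 Å at the reactant end of the path and C8-O7 measuring 1.71 Å at the transition state. The forecast of 1.88 Å for C8-O7 proved 0.17 Å too long.

Lengths are one view of the saddle point, and the electrons in each bond are another. By bond order is meant the Wiberg bond order in the IAO basis, by charge the IAO charge, at B3LYP-D3(BJ)/def2-SVP. At that point the ring sits with a C8-N6 bond order of 0.49 at the transition state and a C8-O7 bond order of 0.54. The two bonds to C1 show an O7-C1 bond order of 1.31 and a C1-N6 bond order of 1.60. Along the path C8-N6 and C8-O7 change together. In numbers, C8-N6 has made 46% of its change in bond order at the transition state, and C8-O7 has made 44% of its change in bond order. The two forming and breaking bonds have made 45% of their change in bond order on average. The blind forecast that the transition state would be central holds: the saddle point is central.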